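The reactant end of the path holds two molecules, the nitrile imine `C[C:9]#[N+:7][N-:1]c1ccccc1` and the alkene `C[Se][CH:3]=[CH2:8]`. The step as drawn is `C[C:9]#[N+:7][N-:1]c1ccccc1.C[Se][CH:3]=[CH2:8]>>C[Se][C@@H:3]1[N:1](c2ccccc2)[N:7]=[C:9](C)[CH2:8]1`. As drawn, from left to right, this step is a 1,3-dipolar cycloaddition of a nitrile imine to an alkene.

Read the nitrile imine along its chain. C9 carries a methyl group and is joined by a triple bond to N7, which bears the formal positive charge. N7 is joined by a single bond to N1, which bears the formal negative charge and the phenyl ring. In the alkene, C3 carries a hydrogen and a selenium atom with its methyl group, and a double bond joins C3 to the methylene end C8.

The product holds a five-membered ring made of N1, N7, C9, C8 and C3. N1 still bears the phenyl ring, C3 the selenium atom and C9 the methyl group. Two bonds form, C9-C8 and N1-C3. Both ends of the chain, C9 and N1, take part, as do both carbons of the alkene. As drawn, a double bond now joins C9 to N7, a single bond joins C8 to C3, and the formal charges are gone. Every atom of the two molecules ends up in the product.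

Two matters stay open: the place of the transition state on the path, and the order in which the two new bonds change. Here the level is B3LYP-D3(BJ)/def2-SVP in the gas phase, energies are told in electronic energy and a barrier is measured from the complex of the two partners, save where something else is named. Bond orders are Wiberg bond orders in the IAO basis. The pairs of atoms to watch are C9 with C8 and N1 with C3. In the calculation, 3% of the way along the stretch of the path in which the bonds change, the electronic energy at B3LYP-D3(BJ)/def2-SVP in the gas phase lies 5.1 kcal/mol above the complex of the two partners; C9-C8 measures 2.60 Å (bond order 0.08), N1-C3 measures 2.85 Å (0.05).

Where does the transition state lie? 23% of the stretch of the path in which the bonds change lies before the transition state. The climb to that point comes out as a barrier of 7.6 kcal/mol in electronic energy above the complex of the two partners at B3LYP-D3(BJ)/def2-SVP in the gas phase. A second calculation on the same structure gives a barrier of 10.8 kcal/mol in electronic energy above the complex of the two partners at ωB97M-V/def2-TZVP//B3LYP-D3(BJ)/def2-SVP in the gas phase.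

How far have the two forming bonds come at the transition state? At the transition state the two forming bonds stand, on average, at 20% of their change in bond order; under 40% counts as early and over 60% as late, so it is early; the per cent of the stretch measures something else, the place on the way.

Do the two bonds change together or one after the other? Along the path N1-C3 lags behind C9-C8. C9-C8 is half changed at 35% of the stretch of the path in which the bonds change, and N1-C3 is half changed at 65% of that stretch. The path runs in one stage.

Now the same pairs, C9 with C8 and N1 with C3, once more. Here, 74% of the way along the stretch of the path in which the bonds change, the electronic energy at B3LYP-D3(BJ)/def2-SVP in the gas phase lies 24.9 kcal/mol below the complex of the two partners; C9-C8 measures 1.55 Å (bond order 0.95), N1-C3 measures 2.06 Å (0.60). The path goes on beyond the point at 74% of that stretch: the energy there is still 34.2 kcal/mol above the minimum at the product end of the path. The whole path has a reaction energy that comes to -59.1 kcal/mol in electronic energy between the minima at the two ends of the path at B3LYP-D3(BJ)/def2-SVP in the gas phase.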